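In `COC(=O)O[C:7]1=[C:6](C)[N:8](C)[C:9](=[O:3])[C:5]1=[O:4]>>COC(=O)O[C:7](/[C:6](C)=[N:8]/C)=[C:5]=[O:4].[C-:9]#[O+:3]`, which bonds change, and how far have they come at the saddle point?

Start with the two bonds that break, N8-C9 and C9-C5. Both of them end at C9, so these two breaks cut C9 and its oxygen O3 out of the molecule.

The step drawn here, read from left to right, is a loss of carbon monoxide from a pyrrole-2,3-dione to an imidoylketene.

Now let us walk through the reactant slowly, atom by atom. It holds a five-membered ring of four carbons and one nitrogen. Starting at C7, the ring runs through a double bond to C6, then on to N8, then to C9, then to C5, and from there back to C7. C9 and C5 are neighbouring carbonyl carbons: C9 carries O3 and is the amide carbonyl, bonded to the ring nitrogen, while C5 carries O4 and is the ketone carbonyl.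

Next come the groups at the reacting atoms. A methyl group sits on N8, a second methyl group sits on C6, and C7 carries a methyl carbonate group, joined through an oxygen atom. C5 and C9 carry only their carbonyl oxygens.

Now follow the electron bookkeeping around the ring. With N8-C9 broken, N8 keeps C6 and its methyl group, and N8-C6 rises to a double bond. That gives the imine end of the product, with a methyl group on each of its two atoms. C7-C6 drops to a single bond, and C5-C7 rises to a double bond. With C9-C5 broken, C5 has just two neighbours, C7 and O4, and these three atoms make up the ketene unit. C7 keeps its methyl carbonate group. C9-O3 rises to a triple bond, and this pair leaves as carbon monoxide.

No new bond forms between atoms that were apart in the reactant: every other change runs along a bond already drawn. Read along the product, the open chain runs from O4 through C5 and C7 to C6 and on to N8, and one molecule has become two.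

How far a bond has come means the share that it has made of its change in Wiberg bond order between the path's two ends; energies are electronic, at B3LYP-D3(BJ)/def2-SVP, in the gas phase, counted from the minimum at the reactant end of the path. The barrier comes to 50.8 kcal/mol, the reaction energy to +43.3 kcal/mol. At the saddle point N8-C9 measures 2.21 Å (bond order 0.25) and C9-C5 measures 2.44 Å (bond order 0.15). At the saddle point the two breaking bonds have come 80% of their way on the mean; its class, 182 steps computed alike, has a median of 74%, with eight of ten from 71% to 77%: this step lies over the upper end of that span. These steps split at their median reaction energy, +37.8 kcal/mol: the less uphill half has its saddle points at a median of 73%, the other half at 75%: in this class the bonds have come less far at the saddle points of the less uphill steps; this step is of the more uphill half. Its class beside two others computed alike, in the order of their median reaction energies; each gives that median and the median of how far the bonds have come at the saddle points: 88 steps of the kind an allylboration of an aldehyde: -35.9 kcal/mol, 38%; 62 steps of the kind a 1,3-dipolar cycloaddition of a nitrone to an imine: -12.4 kcal/mol, 44%; this step's own class, 182 steps: +37.8 kcal/mol, 74%. Eight of ten or more of the steps of this step's class keep within 3 points of its median; allow for as much on a next step of the class; less far the less uphill that next step is. On the same geometries the more reliable ωB97M-V/def2-TZVP gives this step a reaction energy of +35.6 kcal/mol. At ωB97M-V/def2-TZVP the median reaction energy for this step's class would be about +29 kcal/mol in place of +37.8 kcal/mol.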